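Look first at what sits on the reacting atoms. The vinyl member starts from the azomethine ylide `C=C/[CH:7]=[N+:9](/C)[CH2-:6]`: a vinyl group stands on C7, N9 carries a methyl group, and C6 is a bare methylene end. Its partner is the alkene `C[C:4](CC#N)=[CH2:1]`, with C1 a bare methylene end and C4 bearing a methyl group and a cyanomethyl group. The step as drawn is `C=C/[CH:7]=[N+:9](/C)[CH2-:6].C[C:4](CC#N)=[CH2:1]>>C=C[C@@H:7]1[N:9](C)[CH2:6][C@@:4](C)(CC#N)[CH2:1]1`. The new bonds C7-C1 and C6-C4 form, and the five-membered ring that results holds N9. In the acetyl member the alkene stays and the ylide becomes `C/[N+:9]([CH2-:6])=[CH:7]/[C:3](C)=[O:2]`. The one change is the group on C7, now an acetyl group with C3 as its carbonyl carbon and O2 as its oxygen. That group stands directly on an atom that gains a bond.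

The forecaster reasoned that the ylide would push electrons into the alkene. It expected the acetyl group to hold those electrons tightly and to steady the ylide before any bond formed. The forecaster thought a vinyl group would conjugate too but would steady the ylide far less. The forecaster concluded that the vinyl member would have the clearly lower barrier. It also guessed a size for the gap.

Unless something else is named, barriers are counted from the separated molecules and given in electronic energy, in the gas phase, at ωB97M-V/def2-TZVP//B3LYP-D3(BJ)/def2-SVP. On the order of the two members: the blind forecast that the vinyl member would have the lower barrier holds: the barrier in electronic energy above the separated molecules at ωB97M-V/def2-TZVP//B3LYP-D3(BJ)/def2-SVP in the gas phase for the acetyl member, 5.5 kcal/mol, is higher than that for the vinyl member, 1.1 kcal/mol. The blind forecast of 3.0 kcal/mol for the gap by which the vinyl member would lie below the other, both barriers taken in electronic energy above the separated molecules at ωB97M-V/def2-TZVP//B3LYP-D3(BJ)/def2-SVP in the gas phase, came out 1.4 kcal/mol too small, which counts as a hit. In the calculation, the barrier in electronic energy above the separated molecules at ωB97M-V/def2-TZVP//B3LYP-D3(BJ)/def2-SVP in the gas phase of the acetyl member lies 4.4 kcal/mol above that of the vinyl member. Beside that gap, the barrier in electronic energy above the separated molecules at B3LYP-D3(BJ)/def2-SVP in the gas phase for the acetyl member, 0.8 kcal/mol, is higher than that for the vinyl member, -1.6 kcal/mol.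

Now to the two transition states. The charges are IAO charges and the bond orders are of Wiberg's kind, in the IAO basis, at B3LYP-D3(BJ)/def2-SVP. The transition state is early in both members, and the mean share of their change in bond order that the two forming bonds have made at the transition state of the acetyl member, 34%, is larger than that at the transition state of the vinyl member, 28%.

The group sits on C7. The atoms to ask about next are C7 and C1, the two ends of one new bond. At these two atoms, the charge on C7 at the transition state of the vinyl member, -0.11 e, is more positive than that at the transition state of the acetyl member, -0.17 e, and the charge on C1 at the transition state of the vinyl member, -0.33 e, is more negative than that at the transition state of the acetyl member, -0.30 e.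

How evenly do the two new bonds grow? The step shows a synchronicity of 0.93 at the transition state of the vinyl member and a synchronicity of 0.88 at the transition state of the acetyl member. At the end of the step, the reaction energy in electronic energy between the separate, relaxed molecules of the two sides at ωB97M-V/def2-TZVP//B3LYP-D3(BJ)/def2-SVP in the gas phase for the vinyl member, -69.2 kcal/mol, is lower than that for the acetyl member, -56.4 kcal/mol.

The remaining new bond is C6-C4. At its alkene end, the charge on C4 at the transition state of the vinyl member, 0.00 e, and that at the transition state of the acetyl member, 0.00 e, are about the same. At its ylide end, the charge on C6 at the transition state of the vinyl member, -0.26 e, is more negative than that at the transition state of the acetyl member, -0.21 e.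

Does the charge on C6 go along with the barrier here?

In this pair the lower barrier in electronic energy above the separated molecules at ωB97M-V/def2-TZVP//B3LYP-D3(BJ)/def2-SVP in the gas phase goes with the more negative charge on C6 at the transition state.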